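I start with what sits where in `c1ccc([N-:2][N+:7]#[CH:5])cc1.CC[C:1](C)=[CH2:6]>>CC[C@:1]1(C)[CH:5]=[N:7][N:2](c2ccccc2)[CH2:6]1`. C5 is a terminal carbon with one hydrogen, joined to N7. N7 carries the formal plus charge. N2 carries the formal minus charge and the phenyl ring. On the alkene, C1 carries a methyl group and an ethyl group, and C6 is a methylene end.

Now I commit to the connections. C5 meets C1, and N2 meets C6. Two bonds form: C5-C1 and N2-C6. C1-C6 drops to a single bond. C5-N7 is drawn triple on the left and double on the right. I count around the product: C1, C5, N7, N2 and C6 make a five-membered ring. The phenyl ring stays on N2, and the methyl and ethyl groups stay on C1.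

As drawn, from left to right, this step is a 1,3-dipolar cycloaddition of a nitrile imine to an alkene.

I have two questions. How high is the barrier at this one saddle point? How far does that number differ from level to level?

I fix the structures. The saddle point and the minima on both sides were optimised at B3LYP-D3(BJ)/def2-SVP. Every other level here is a single point on those geometries. The level is B3LYP-D3(BJ)/def2-SVP in the gas phase, the energies are given in electronic energy and a barrier is counted from the separated molecules, unless something else is named.

I take the shifts before the barriers, going through the names in order: one functional, then the other, then one basis set, then the other. I begin with the other functional. Going from B3LYP-D3(BJ)/def2-SVP to M06-2X/6-311+G(d,p)//B3LYP-D3(BJ)/def2-SVP, in electronic energy in the gas phase, raises the barrier, counted from the separated molecules, by 3.1 kcal/mol. Now I change the functional again and keep that basis set. Going from B3LYP-D3(BJ)/def2-SVP to ωB97X-D/6-311+G(d,p)//B3LYP-D3(BJ)/def2-SVP, in electronic energy in the gas phase, raises the barrier, counted from the separated molecules, by 3.1 kcal/mol. Now I keep that functional and change the basis set. Going from B3LYP-D3(BJ)/def2-SVP to ωB97X-D/def2-SVP//B3LYP-D3(BJ)/def2-SVP, in electronic energy in the gas phase, raises the barrier, counted from the separated molecules, by 2.8 kcal/mol.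

Next, the barriers themselves, in the same order. The calculation gives the step a 6.4 kcal/mol barrier in electronic energy above the separated molecules at B3LYP-D3(BJ)/def2-SVP in the gas phase. The first single point brings a 9.5 kcal/mol barrier in electronic energy above the separated molecules at M06-2X/6-311+G(d,p)//B3LYP-D3(BJ)/def2-SVP in the gas phase. The second brings a 9.5 kcal/mol barrier in electronic energy above the separated molecules at ωB97X-D/6-311+G(d,p)//B3LYP-D3(BJ)/def2-SVP in the gas phase. The third brings a 9.2 kcal/mol barrier in electronic energy above the separated molecules at ωB97X-D/def2-SVP//B3LYP-D3(BJ)/def2-SVP in the gas phase.

That leaves the far end of the path. Where does the product lie relative to the separated reactants?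

I begin at the level of the geometry, with a reaction energy that comes to -62.9 kcal/mol in electronic energy between the separate, relaxed molecules of the two sides at B3LYP-D3(BJ)/def2-SVP in the gas phase. The first single point has a reaction energy that comes to -67.1 kcal/mol in electronic energy between the separate, relaxed molecules of the two sides at M06-2X/6-311+G(d,p)//B3LYP-D3(BJ)/def2-SVP in the gas phase. The second has a reaction energy that comes to -68.2 kcal/mol in electronic energy between the separate, relaxed molecules of the two sides at ωB97X-D/6-311+G(d,p)//B3LYP-D3(BJ)/def2-SVP in the gas phase. The third has a reaction energy that comes to -72.5 kcal/mol in electronic energy between the separate, relaxed molecules of the two sides at ωB97X-D/def2-SVP//B3LYP-D3(BJ)/def2-SVP in the gas phase.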